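`C1CCC([C:3](/[CH:6]=[CH:8]\[CH3:7])=[O:9])C1`

Let us look at what sits around the reacting atoms as we have drawn them. C3 carries the carbonyl oxygen O9 and a cyclopentyl ring, and its third neighbour is C6. C6 is double-bonded to C8, and C8 carries the methyl carbon C7. H7 is one of the three hydrogens on C7. C7 and the carbonyl group stand cis across that double bond.

We write the step out on the board: `C1CCC([C:3](/[CH:6]=[CH:8]\[CH3:7])=[O:9])C1>>C1CCC(/[C:3](=[CH:6]/[CH:8]=[CH2:7])[OH:9])C1`.

The step drawn here, read from left to right, is a [1,5] sigmatropic shift of hydrogen from a methyl group, cis to the carbonyl group, to the oxygen of an enone or enal, giving a dienol.

As drawn, H7-O9 forms and H7-C7 breaks. C3-O9 drops to a single bond, C8-C6 drops to a single bond, C6-C3 rises to a double bond and C7-C8 rises to a double bond.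

A forecaster looked at these structures before any calculation. The forecaster reasoned that the hydrogen would move with no intermediate on the way, and it expected one stage through a single transition state. The forecaster reasoned that the two bonds to H7 would be coupled through one cyclic array of electrons, so it concluded that they would change together. The forecaster argued that a carbonyl plus a carbon-carbon double bond should be worth more than an enol plus a diene. The step should then be uphill, and the transition state should be late. The forecaster reasoned that the hydrogen would have to cross between distant centres, and it guessed a figure for the barrier from that.

Now we walk the path. What follows is electronic energy at B3LYP-D3(BJ)/def2-SVP in the gas phase, with each barrier counted from the minimum at the reactant end of the path, wherever nothing else is named. The bond orders are of Wiberg's kind, in the IAO basis.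

Our eye stays on H7, and once 8% of the stretch of the path in which the bonds change lies behind, the electronic energy at B3LYP-D3(BJ)/def2-SVP in the gas phase has come to 10.7 kcal/mol above the minimum at the reactant end of the path; H7-O9 measures 1.77 Å (bond order 0.06), H7-C7 measures 1.10 Å (0.87).

Where does the transition state lie? 43% of the stretch of the path in which the bonds change lies before the transition state.

For the height of that point, the calculation gives a 31.2 kcal/mol barrier at ωB97M-V/def2-TZVP//B3LYP-D3(BJ)/def2-SVP in the gas phase, in electronic energy, above the minimum at the reactant end of the path. On the path itself we have a 28.1 kcal/mol barrier at B3LYP-D3(BJ)/def2-SVP in the gas phase, in electronic energy, above the minimum at the reactant end of the path. The blind forecast of 33.0 kcal/mol for the barrier in electronic energy above the minimum at the reactant end of the path at B3LYP-D3(BJ)/def2-SVP in the gas phase was 4.9 kcal/mol too high.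

How far have the bonds moved at that point? The blind forecast that the transition state would be late does not hold: the two forming and breaking bonds have made 53% of their change in bond order at the transition state, on average: by that measure (under 40% early, over 60% late) it is central; where it lies on the way, in per cent of the stretch, is another measure.

Do H7-C7 and H7-O9 change together, or one after the other? H7-C7 and H7-O9 are about equally far along at the transition state. Concerning the sequence, the blind forecast that the two bonds would change together along the path is left without a verdict here.

What shape does the path take? The forecast that the path would run in one stage holds: along the path the bonds change in one stage.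

Past the transition state we return to H7, and once 96% of the stretch of the path in which the bonds change lies behind, the electronic energy at B3LYP-D3(BJ)/def2-SVP in the gas phase has come to 14.9 kcal/mol above the minimum at the reactant end of the path; H7-O9 measures 0.98 Å (bond order 0.77), H7-C7 measures 1.89 Å (0.07).

At 96% of that stretch the path is not yet at its end: the energy there lies 4.0 kcal/mol above the minimum at the product end of the path. The calculation finds a 10.9 kcal/mol reaction energy at B3LYP-D3(BJ)/def2-SVP in the gas phase, in electronic energy, between the minima at the two ends of the path.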